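In `COC(=O)[N:1]=[N+:7]=[N-:9].C[C:5]#[C:2]c1ccccn1>>COC(=O)[n:1]1[n:7][n:9][c:2](-c2ccccn2)[c:5]1C`, the ester group sits on N1 of the azide, while the alkyne carries a methyl group on C5 and a pyridine ring on C2, attached through the ring carbon next to the ring nitrogen. N7 and N9 bear no substituent, and N9 is the terminal nitrogen of the azide. N1-C5 forms and N9-C2 forms, so the product holds a five-membered ring with the ester on N1, the methyl group on C5 and the pyridine ring on C2.

The step drawn here, read from left to right, is a 1,3-dipolar cycloaddition of an azide to an alkyne.

The forecaster reasoned that the ester on N1 would draw electron density from the azide. It reasoned that this would lower the barrier relative to an alkyl azide. The disubstituted alkyne with its conjugated pyridine ring should raise the barrier through loss of conjugation at the transition state. The forecaster concluded that the two effects would leave the barrier slightly below the alkyl azide case. The reaction should release energy, since two pi bonds would give way to two sigma bonds and a triazole ring. The forecaster thought the ester on N1 would trim that gain by competing for the nitrogen lone pair. It expected a reaction energy somewhat short of the simplest parent system.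

To put numbers on the step, here the level is ωB97M-V/def2-TZVP//B3LYP-D3(BJ)/def2-SVP in the gas phase, energies are told in electronic energy and a barrier is measured from the separated molecules, save where something else is named. For the saddle point, where the reacting atoms form a ring of five atoms, the calculation finds a barrier that comes to 21.5 kcal/mol above the separated molecules, in electronic energy at ωB97M-V/def2-TZVP//B3LYP-D3(BJ)/def2-SVP in the gas phase. The blind forecast of 25.0 kcal/mol for the barrier in electronic energy above the separated molecules at ωB97M-V/def2-TZVP//B3LYP-D3(BJ)/def2-SVP in the gas phase turned out 3.5 kcal/mol too high.

The separated molecules are one possible zero. The two partners also form a complex, and that minimum gives a barrier that comes to 28.1 kcal/mol above the complex of the two partners, in electronic energy at ωB97M-V/def2-TZVP//B3LYP-D3(BJ)/def2-SVP in the gas phase. Counted from the complex of the two partners the barrier in electronic energy at B3LYP-D3(BJ)/def2-SVP in the gas phase is 10.2 kcal/mol higher than counted from the separated molecules. The depth of the complex is no sharp number here: in a double-zeta basis close partners borrow each other's basis functions, and that lowers both the complex and the transition state by a few kcal/mol against the separated molecules.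

The method applied to the structures is the next thing to vary. Keeping the structures of the saddle point and of the minima on both sides as B3LYP-D3(BJ)/def2-SVP gave them, the barrier in electronic energy above the separated molecules in the gas phase is 14.8 kcal/mol at B3LYP-D3(BJ)/def2-SVP, 18.9 kcal/mol at PBE0-D3(BJ)/def2-TZVP, 21.4 kcal/mol at ωB97X-D/6-311+G(d,p) and 21.5 kcal/mol at ωB97M-V/def2-TZVP. The step away from the method of the geometries can also be stated as a shift for each of two methods. With B3LYP-D3(BJ)/def2-SVP as the reference, PBE0-D3(BJ)/def2-TZVP//B3LYP-D3(BJ)/def2-SVP gives a barrier, counted from the separated molecules, that is 4.1 kcal/mol higher, in electronic energy in the gas phase. With B3LYP-D3(BJ)/def2-SVP as the reference, ωB97X-D/6-311+G(d,p)//B3LYP-D3(BJ)/def2-SVP gives a barrier, counted from the separated molecules, that is 6.6 kcal/mol higher, in electronic energy in the gas phase.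

Continuum solvent comes last. At B3LYP-D3(BJ)/def2-SVP, in electronic energy, a conductor-like polarizable continuum model of acetonitrile in place of the gas phase raises the barrier, counted from the separated molecules, by 3.0 kcal/mol. Alongside it stands a second model of the same solvent: at B3LYP-D3(BJ)/def2-SVP, in electronic energy, the SMD (solvation model based on density) continuum model of acetonitrile in place of the gas phase raises the barrier, counted from the separated molecules, by 2.2 kcal/mol. With the other solvent, at B3LYP-D3(BJ)/def2-SVP, in electronic energy, a conductor-like polarizable continuum model of toluene in place of the gas phase raises the barrier, counted from the separated molecules, by 1.7 kcal/mol, while at B3LYP-D3(BJ)/def2-SVP, in electronic energy, the SMD (solvation model based on density) continuum model of toluene in place of the gas phase moves the barrier, counted from the separated molecules, by 0.6 kcal/mol: the two values count as about the same.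

The step leads to the substituted ring drawn at the outset. The path closes with a -63.2 kcal/mol reaction energy between the minima at the two ends of the path, in electronic energy at ωB97M-V/def2-TZVP//B3LYP-D3(BJ)/def2-SVP in the gas phase. The calculation also yields a -61.5 kcal/mol reaction energy between the minima at the two ends of the path, in electronic energy at B3LYP-D3(BJ)/def2-SVP in the gas phase. The reaction has a -69.8 kcal/mol reaction energy between the separate, relaxed molecules of the two sides, in electronic energy at ωB97M-V/def2-TZVP//B3LYP-D3(BJ)/def2-SVP in the gas phase. The blind forecast of -58.0 kcal/mol for the reaction energy in electronic energy between the separate, relaxed molecules of the two sides at ωB97M-V/def2-TZVP//B3LYP-D3(BJ)/def2-SVP in the gas phase turned out 11.8 kcal/mol too high.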